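On seeing the structures, the forecaster thought of a cycloaddition in which a three-atom unit adds across a carbon-carbon double bond and closes a ring. What can be read off the drawing is this: partner A is `[CH2:4]=[N+:6](C)[N-:5]C(=O)OC`, which bears C4, N5 and N6, and partner B is `[CH2:8]=[CH:9]C`, which bears C8 and C9. In partner A the negatively charged N5 carries the ester group, the positively charged N6 carries a methyl group, and C4 is a terminal methylene end on N6. In partner B, C8 is the unsubstituted end of the alkene and C9 bears the methyl group. The C4-C8 bond forms and the N5-C9 bond forms, and the product `COC(=O)N1[C@H](C)CCN1C` is a five-membered ring with two neighbouring nitrogens.

The forecaster reasoned that C4 would be the electrophilic end of the three-atom unit, since it is attached to the positive nitrogen. It reasoned that N5 should be a weakened nucleophile because the ester carbonyl would draw off its charge. The forecaster pictured the propene as a weak partner whose terminal carbon should be the more nucleophilic site. From this it expected the strongest frontier interaction between C4 and C8, so that the carbon-carbon contact should be the tighter of the two at the saddle point. The nitrogen-carbon contact was expected to stay wider, because N5 was thought to be the poorer nucleophile and because the methyl group on C9 should get in the way of approach. On the energy side, the forecaster argued that an alkene without activation and a three-atom unit stabilised by its ester should give a climb that is neither easy nor prohibitive. With both new bonds expected to be well beyond their final values, and the carbon-carbon one expected to have come some way, the forecaster judged that the transition state would be central.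

Now to what the optimised endo saddle point looks like, starting with geometry. The carbon-carbon contact appears with C4-C8 measuring 2.24 Å at the transition state. On that distance, the forecast of 2.15 Å for C4-C8 was 0.09 Å too short, which counts as a hit. The other contact has N5-C9 measuring 2.33 Å. The forecast of 2.45 Å for N5-C9 was 0.12 Å too long, which counts as a hit. For scale, the finished ring has C4-C8 measuring 1.54 Å at the product end of the path and N5-C9 measuring 1.48 Å.

How far has the bonding come by then? A convention is needed here: bond orders are Wiberg bond orders in the IAO basis and charges are IAO charges, at B3LYP-D3(BJ)/def2-SVP. By that count, the saddle point carries a bond order of 0.35 for C4-C8 at the transition state and a bond order of 0.25 for N5-C9. The other two bonds that change show a bond order of 1.41 for C4-N6 and a bond order of 1.59 for C8-C9. Averaged over the new bonds, the two forming bonds have made 30% of their change in bond order on average. As to where the saddle point lies along the way, the blind forecast that the transition state would be central does not hold: this is an early transition state.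

The transfer of charge between the two molecules can be read at the same point: partner A has taken up 0.03 e of charge at the transition state.

That leaves the energies, and for these the level is ωB97M-V/def2-TZVP//B3LYP-D3(BJ)/def2-SVP in the gas phase and the energies are given in electronic energy, unless something else is named; a barrier is counted from the complex of the two partners. Ring closure comes with a reaction energy of -47.6 kcal/mol in electronic energy between the minima at the two ends of the path at ωB97M-V/def2-TZVP//B3LYP-D3(BJ)/def2-SVP in the gas phase. Splitting the climb into its parts, the 9.6 kcal/mol of electronic energy to distort partner A, the 6.4 kcal/mol of electronic energy to distort partner B and the electronic interaction energy of -15.3 kcal/mol between them add up to the barrier of 0.7 kcal/mol in electronic energy above the separated molecules at B3LYP-D3(BJ)/def2-SVP in the gas phase. From the complex, the calculation finds a barrier in electronic energy above the complex of the two partners at ωB97M-V/def2-TZVP//B3LYP-D3(BJ)/def2-SVP in the gas phase that comes to 11.5 kcal/mol. Regarding that height, the blind forecast of 19.5 kcal/mol for the barrier in electronic energy above the complex of the two partners at ωB97M-V/def2-TZVP//B3LYP-D3(BJ)/def2-SVP in the gas phase was 8.0 kcal/mol too high.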